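State, for the step `COC(=O)[C:9]1=[C:6](c2ccco2)[C@H:4]2CC[C@@H:8]1[C:7]2=[O:1]>>COC(=O)[C:9]1=[CH:8]CC[CH:4]=[C:6]1c1ccco1.[C-:7]#[O+:1]`, how high its barrier is at each level of theory, and how far each barrier lies from the barrier at the level used to optimise the structures.

Two bonds have to break, C4-C7 and C8-C7, and no bond forms between atoms that were apart. C4-C6 and C9-C8 each rise to a double bond, C6-C9 drops to a single bond, and C7-O1, the carbonyl bond of the reactant, ends as the triple bond of carbon monoxide. In the reactant, C7 is a carbonyl carbon that bridges C4 and C8 across a six-membered carbon ring. That ring holds the double bond between C6 and C9, with the furan ring on C6 and the ester group on C9. Removing the bridge leaves the six-membered ring of the product, with its double bonds at C4-C6 and C9-C8. As drawn, from left to right, this step is a cheletropic loss of carbon monoxide from a cyclic ketone to a diene.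

The saddle point and the minima on both sides were optimised at B3LYP-D3(BJ)/def2-SVP; every other level here is a single-point energy on those structures. How high is the saddle point that carries both breaking bonds? How far apart do the levels place it? What separates the two sides of the reaction?

Barriers are counted from the reactant at its lowest located minimum; unless something else is named they are given in electronic energy, in the gas phase, at B3LYP-D3(BJ)/def2-SVP. The optimised saddle point carries a barrier in electronic energy above the reactant at its lowest located minimum at B3LYP-D3(BJ)/def2-SVP in the gas phase that comes to 40.1 kcal/mol. A change of basis set alone gives a barrier in electronic energy above the reactant at its lowest located minimum at B3LYP-D3(BJ)/6-31G(d)//B3LYP-D3(BJ)/def2-SVP in the gas phase that comes to 38.7 kcal/mol. Another functional with another basis set leads to a barrier in electronic energy above the reactant at its lowest located minimum at PBE0-D3(BJ)/def2-TZVP//B3LYP-D3(BJ)/def2-SVP in the gas phase that comes to 43.6 kcal/mol. A further functional on that same basis set yields a barrier in electronic energy above the reactant at its lowest located minimum at ωB97M-V/def2-TZVP//B3LYP-D3(BJ)/def2-SVP in the gas phase that comes to 40.6 kcal/mol. Yet another functional, on the basis set of the optimisation, brings a barrier in electronic energy above the reactant at its lowest located minimum at ωB97X-D/def2-SVP//B3LYP-D3(BJ)/def2-SVP in the gas phase that comes to 46.6 kcal/mol.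

Now the two sides of the reaction, with carbon monoxide counted beside the diene. The optimisation's own level gives a reaction energy of 18.0 kcal/mol in electronic energy between the separate, relaxed molecules of the two sides at B3LYP-D3(BJ)/def2-SVP in the gas phase. The change of basis set alone brings a reaction energy of 18.2 kcal/mol in electronic energy between the separate, relaxed molecules of the two sides at B3LYP-D3(BJ)/6-31G(d)//B3LYP-D3(BJ)/def2-SVP in the gas phase. The next two levels bring a reaction energy of 23.2 kcal/mol in electronic energy between the separate, relaxed molecules of the two sides at PBE0-D3(BJ)/def2-TZVP//B3LYP-D3(BJ)/def2-SVP in the gas phase and a reaction energy of 11.5 kcal/mol in electronic energy between the separate, relaxed molecules of the two sides at ωB97M-V/def2-TZVP//B3LYP-D3(BJ)/def2-SVP in the gas phase. The list closes with a reaction energy of 20.2 kcal/mol in electronic energy between the separate, relaxed molecules of the two sides at ωB97X-D/def2-SVP//B3LYP-D3(BJ)/def2-SVP in the gas phase.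

How far does each barrier lie from that of the optimisation's own level? For the change of basis set, in electronic energy in the gas phase, the change from B3LYP-D3(BJ)/def2-SVP to B3LYP-D3(BJ)/6-31G(d)//B3LYP-D3(BJ)/def2-SVP lowers the barrier, counted from the reactant at its lowest located minimum, by 1.4 kcal/mol. For the next level, in electronic energy in the gas phase, the change from B3LYP-D3(BJ)/def2-SVP to PBE0-D3(BJ)/def2-TZVP//B3LYP-D3(BJ)/def2-SVP raises the barrier, counted from the reactant at its lowest located minimum, by 3.5 kcal/mol. For the one after it, in electronic energy in the gas phase, the change from B3LYP-D3(BJ)/def2-SVP to ωB97M-V/def2-TZVP//B3LYP-D3(BJ)/def2-SVP moves the barrier, counted from the reactant at its lowest located minimum, by 0.5 kcal/mol, which counts as about the same. Finally, in electronic energy in the gas phase, the change from B3LYP-D3(BJ)/def2-SVP to ωB97X-D/def2-SVP//B3LYP-D3(BJ)/def2-SVP raises the barrier, counted from the reactant at its lowest located minimum, by 6.5 kcal/mol.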